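`[H]/N=[C:9]([O:5]C)/[C:2](C)=[CH:1]\C`

The forecaster's first thought would be plain: the methoxy oxygen O5 should walk across three carbons. I start from the same drawing, `[H]/N=[C:9]([O:5]C)/[C:2](C)=[CH:1]\C`. O5 sits on C9. C9 carries a double bond to nitrogen and a single bond to C2. C2 is doubly bonded to C1. In the product, `C[O:5][CH:1](C)[C:2](C)=[C:9]=N`, O5 sits on C1, and C9 stands between two double bonds. So I write the changes down. C1-O5 forms. C9-O5 breaks. C2-C1 drops to a single bond. C9-C2 rises to a double bond. The reacting atoms O5, C9, C2 and C1 close a ring of four atoms at the transition state.

Now the forecaster's line of thought, before I let any number in. The forecaster reasoned that a thermal shift of this kind is orbitally disfavoured. It reasoned that the lone pairs of the oxygen could bridge both carbon ends, so a single cyclic passage should be feasible but costly. The forecaster thought that the oxygen would give up its conjugation with the carbon-nitrogen double bond on the way. It expected positive character on the carbon side and methoxide-like character on O5, and it expected both to push the barrier up. The methyl groups and the nitrogen lone pair should help, the forecaster judged, but should fall short of paying the cost. The barrier was expected to be high. The forecaster also argued that the cumulated double bonds should make the product the poorer species. The transition state should then look like the product, in the forecaster's view. The new bond to oxygen was expected to be fairly short already, and the old one was expected to be stretched as long or slightly longer.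

I turn to the geometry of the saddle point. For the new bond, the optimised structure has C1-O5 at 1.87 Å at the transition state. On this distance, the forecast of 1.95 Å for C1-O5 came out 0.08 Å too long, which counts as a hit. Next the old bond. It starts from C9-O5 at 1.36 Å at the reactant end of the path, and the saddle point shows C9-O5 at 1.73 Å at the transition state. The forecast of 2.05 Å for C9-O5 came out 0.32 Å too long.

Now the height. I fix the convention once: unless something else is named, an energy here is an electronic energy at ωB97M-V/def2-TZVP on geometries from B3LYP-D3(BJ)/def2-SVP in the gas phase, and a barrier is counted from the minimum at the reactant end of the path. The climb comes out as a 71.7 kcal/mol barrier in electronic energy above the minimum at the reactant end of the path at ωB97M-V/def2-TZVP//B3LYP-D3(BJ)/def2-SVP in the gas phase. Set against that number, the blind forecast of 46.0 kcal/mol for the barrier in electronic energy above the minimum at the reactant end of the path at ωB97M-V/def2-TZVP//B3LYP-D3(BJ)/def2-SVP in the gas phase came out 25.7 kcal/mol too low.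

What remains is where on the path the saddle point lies. I need a measure for that: by bond order is meant the Wiberg bond order in the IAO basis, by charge the IAO charge, at B3LYP-D3(BJ)/def2-SVP. In the calculation, C1-O5 stands at 50% of its change in bond order at the transition state, and C9-O5 stands at 49% of its change in bond order. As to the position, the blind forecast that the transition state would be late does not hold: this is a central transition state.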